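In `COC(=O)OC[C@@:9]1([Cl:2])[N:6]=[N:4]1>>COC(=O)OC[C:9][Cl:2].[N:6]#[N:4]` you have two bonds to break, C9-N6 and C9-N4, and no new bond between separate atoms to make. The step drawn here, read from left to right, is a loss of dinitrogen from a diazirine to a carbene. Let us read the left side. What is the ring? It has three atoms, C9, N6 and N4. N6 and N4 are joined to each other by a double bond as drawn, and each of them has a single bond to C9. Neither nitrogen carries any other group. So C9 is a ring carbon with four neighbours: N6, N4, the chlorine atom Cl2 and a methylene carbon outside the ring. What hangs on that methylene carbon? An oxygen atom, which leads to a carbonyl carbon, and that carbon bears a second oxygen with a methyl group on it: a methyl carbonate chain. None of the bonds in that chain changes in this step. Now the right side, where one molecule has become two. Where do the two nitrogen atoms end up? They form dinitrogen, with N6 and N4 joined by a triple bond as drawn, and neither of them is bonded to carbon. What does C9 bear in the other product? Two neighbours, Cl2 and the methylene carbon, and this two-coordinate atom is the carbene centre. C9-Cl2 is drawn as a single bond on both sides of the arrow. Geometries from B3LYP-D3(BJ)/def2-SVP; on them electronic energies in the gas phase, barriers from the reactant at its lowest located minimum. This step's barrier reads 32.3 kcal/mol at B3LYP/def2-SVP and 32.0 kcal/mol at B3LYP-D3(BJ)/def2-SVP, a move by -0.3 kcal/mol. That move has a median of -0.3 kcal/mol in its class (53 steps computed alike) and runs from -0.9 kcal/mol to +0.6 kcal/mol in eight of ten: this step lies inside that span. A small median move, -0.3 kcal/mol: what counts on a next step of this class computed alike is the allowance, 0.9 kcal/mol around the barrier at B3LYP/def2-SVP with the median added: it held in eight of ten or more of these steps. On this step itself 32.3 kcal/mol with the median added gives 32.0 kcal/mol, 0.0 kcal/mol from the 32.0 kcal/mol at B3LYP-D3(BJ)/def2-SVP: within that allowance; taken as it is, the barrier at B3LYP/def2-SVP misses that at B3LYP-D3(BJ)/def2-SVP by 0.3 kcal/mol; this step is one of the 53 steps counted.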